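The forecaster could see the drawn structures and the bonds that change, and it could see no number of the calculation. The step in front of it was this: `COc1ccccc1[C:8]#[C:2][C@H:9](C)[O:1][CH:7]=[CH2:6]>>COc1ccccc1[C:8]([CH2:6][CH:7]=[O:1])=[C:2]=[CH:9]C`.

The step drawn here, read from left to right, is a propargyl Claisen-type [3,3]-sigmatropic rearrangement to an allene.

In the computed transition state, the group on the carbon losing its bond to oxygen is pseudo-equatorial: seen along the breaking bond, it lies farther than that carbon's hydrogen from the carbon beyond the oxygen; the pseudo-axial arrangement was not computed, so this barrier is that of the pseudo-equatorial arrangement alone and is not shown to be the reaction's lowest.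

What can be read off the drawing? In the reactant, O1 links C7 of the vinyl group to C9, which carries a methyl group and a hydrogen. C9 is joined to the alkyne carbon C2, and C2 to C8, which carries the ortho-methoxyphenyl group. On the product side C6-C8 has formed and O1-C9 is gone. C7-O1 rises to a double bond, so the oxygen ends in an aldehyde group, and C6-C7 drops to a single bond. C9-C2 rises to a double bond, C2-C8 drops from a triple to a double bond, and C8, C2 and C9 end as an allene. The reacting atoms O1, C7, C6, C8, C2 and C9 form a ring of six atoms at the transition state.

What should the two changing bonds look like at the saddle point? The forecaster reasoned that the two bond changes would be coupled but uneven. It expected the carbon-oxygen bond to be well stretched and the new carbon-carbon bond to be still long and only partly formed. The forecaster reasoned that the methyl group on C9 would help the carbon-oxygen bond lengthen because positive charge building there should be stabilised.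

Where on the path should the saddle point lie? The forecaster judged that the transition state would be central and neither clearly early nor late.

How high should the barrier be? The forecaster reasoned that the linear alkyne carbons must bend toward an allene and that this would stiffen the step. It thought the ortho-methoxyphenyl group on C8 would spread the electron density gathering on the propargyl fragment and mildly stabilise the transition state. The forecaster inferred its figure for the barrier from the intrinsic cost of the rearrangement and this slight help from the methyl and aryl groups.

What are the lengths in the calculation? The new carbon-carbon bond ends as C6-C8 measuring 1.52 Å at the product end of the path. The optimised structures have C6-C8 measuring 2.32 Å at the transition state. The forecast of 2.25 Å for C6-C8 came out 0.07 Å too short, which counts as a hit.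

The carbon-oxygen bond starts out as O1-C9 measuring 1.43 Å at the reactant end of the path. The computed geometry then has O1-C9 measuring 1.93 Å at the transition state. The forecast of 1.95 Å for O1-C9 came out 0.02 Å too long, which counts as a hit.

How far have the bonds come at the saddle point? Bond orders are Wiberg bond orders in the IAO basis and charges are IAO charges, at B3LYP-D3(BJ)/def2-SVP. The two bonds drawn as forming and breaking stand at a C6-C8 bond order of 0.27 at the transition state and an O1-C9 bond order of 0.40. Around the ring the calculation has a C7-O1 bond order of 1.39 and a C9-C2 bond order of 1.39. The remaining two ring bonds show a C6-C7 bond order of 1.52 and a C2-C8 bond order of 2.35. C6-C8 stands at 28% of its change in bond order, and O1-C9 stands at 56% of its change in bond order. The two forming and breaking bonds have made 42% of their change in bond order on average. The blind forecast that the transition state would be central holds: this is a central transition state.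

In what sequence do the two bonds move? At the transition state, O1-C9 is further along than C6-C8. Along the path O1-C9 changes before C6-C8, and the path runs in one stage. The saddle point has a single imaginary frequency of 413i cm-1. C6-C8 makes up 54% of the stretching of the two forming and breaking bonds in the imaginary mode, and O1-C9 makes up 46% of the stretching of the two forming and breaking bonds in the imaginary mode.

What does the step cost in energy? The level is PBE0-D3(BJ)/def2-TZVP//B3LYP-D3(BJ)/def2-SVP in the gas phase and the energies are given in electronic energy, unless something else is named; a barrier is counted from the minimum at the reactant end of the path. Between its two ends the rearrangement has a reaction energy of -19.3 kcal/mol in electronic energy between the minima at the two ends of the path at PBE0-D3(BJ)/def2-TZVP//B3LYP-D3(BJ)/def2-SVP in the gas phase. With the saddle point and the minima on both sides kept as optimised at B3LYP-D3(BJ)/def2-SVP, the barrier in electronic energy above the minimum at the reactant end of the path in the gas phase comes to 24.9 kcal/mol at B3LYP-D3(BJ)/def2-SVP, 24.2 kcal/mol at B3LYP-D3(BJ)/def2-TZVP, 27.7 kcal/mol at PBE0-D3(BJ)/def2-SVP, 31.3 kcal/mol at ωB97M-V/def2-TZVP and 27.2 kcal/mol at PBE0-D3(BJ)/def2-TZVP. The blind forecast of 29.0 kcal/mol for the barrier in electronic energy above the minimum at the reactant end of the path at PBE0-D3(BJ)/def2-TZVP//B3LYP-D3(BJ)/def2-SVP in the gas phase came out 1.8 kcal/mol too high, which counts as a hit.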